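`Cl[C:1]#[N+:9][O-:5].CC(C)C(=O)[CH:4]=[CH2:8]`

A chlorine atom sits on C1 of the nitrile oxide `[O-:5][N+:9]#[C:1]Cl`, and the other neighbour of C1 is N9, joined to it by a triple bond as drawn. N9 carries a formal positive charge and is singly bonded to O5, which carries a formal negative charge. In the alkene `[CH2:8]=[CH:4]C(=O)C(C)C`, C4 bears one hydrogen and a ketone carbonyl group, whose carbon also holds an isopropyl group, while C8 is a methylene end with two hydrogens. A double bond joins C4 and C8. The reaction as drawn is `Cl[C:1]#[N+:9][O-:5].CC(C)C(=O)[CH:4]=[CH2:8]>>CC(C)C(=O)[C@H:4]1[C:1](Cl)=[N:9][O:5][CH2:8]1`.

The step drawn here, read from left to right, is a 1,3-dipolar cycloaddition of a nitrile oxide to an alkene.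

Two bonds form between the molecules. C1-C4 joins the chlorine-bearing carbon of the nitrile oxide to the alkene carbon that holds the carbonyl group, and O5-C8 joins the oxygen of the nitrile oxide to the methylene end of the alkene. C4-C8 drops to a single bond. C1-N9 is a triple bond on the left of the scheme and a double bond on the right. O5-N9 is drawn as a single bond on both sides. The formal charges on N9 and O5 are absent from the drawn product. The chlorine and the carbonyl group, which holds the isopropyl group, keep their places on C1 and C4 as drawn. At the saddle point the reacting atoms C1, N9, O5, C8 and C4 form a ring of five atoms, and the ketone carbonyl group is s-trans to the reacting C4-C8 double bond. The product `CC(C)C(=O)[C@@H:4]1[CH2:8][O:5][N:9]=[C:1]1Cl` holds a new five-membered ring, in which C1 bears the chlorine and a double bond to N9, C8 is a methylene bonded to O5, and C4 is a stereocentre that bears the carbonyl group.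

Both barriers count from the separated molecules, at B3LYP-D3(BJ)/def2-SVP in the gas phase, with geometries and harmonic frequencies of that level; in this class two molecules meet at the saddle point. The energy that vibrations keep at absolute zero, the zero-point energy, differs between starting point and saddle point: that difference is added. A correction of +1.1 kcal/mol leads from 2.1 kcal/mol in electronic energy to 3.2 kcal/mol with zero-point energy. Four in five of 1,460 counted reactions of the class show a correction from +0.2 kcal/mol to +1.2 kcal/mol, median +0.8 kcal/mol. For a further reaction of the class: its electronic barrier plus 0.8 kcal/mol, margin 0.6 kcal/mol: enough in at least four of five counted reactions. 2.1 kcal/mol plus 0.8 kcal/mol makes 2.9 kcal/mol; computed: 3.2 kcal/mol; the gap, 0.3 kcal/mol, lies inside the margin.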